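On seeing `C[Se@:5](=[O:2])[C@@:4]1(C2CC2)CCCC[CH2:9]1>>C[Se:5][OH:2].C1CC[CH:9]=[C:4](C2CC2)C1`, the forecaster pictured O2 swinging over to H9 on the neighbouring ring carbon C9 with C4-Se5 breaking in the same motion.

The step drawn here, read from left to right, is a selenoxide syn elimination.

The drawing itself fixes the atoms involved. C4 carries Se5, the cyclopropyl group and two ring bonds; C9 is the ring carbon next to it and bears H9. Se5 bears a methyl group and the doubly bonded O2. On the right-hand side the former H9 stands on O2, the Se5-O2 bond has dropped to a single bond, a double bond joins C9 and C4, and the cyclopropyl group stays on C4.

The forecaster reasoned that the step should pass through no intermediate. It argued that a carbon as substituted as C4 should hold Se5 by a long, weak bond. It thought that the cyclopropyl group should help stabilise the double bond developing between C4 and C9. The forecaster assumed that O2 would be strongly basic and that proton transfer to it would be easy. The forecaster concluded that all of these features should push the barrier down. For the transition state, one would expect H9 to be shared between C9 and O2 at two similar distances. The forecaster judged that bond breaking and bond making should be comparably advanced and that the weak C4-Se5 bond should be on its way to breaking. It inferred that the transition state should lie in the middle of the path.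

In the calculation, the bond that H9 leaves runs from an H9-C9 distance of 1.10 Å at the reactant end of the path to an H9-C9 distance of 1.27 Å at the transition state. The forecast of 1.32 Å for H9-C9 proved 0.05 Å too long, which counts as a hit. At the bond that H9 enters, the path ends with an H9-O2 distance of 0.98 Å at the product end of the path, and the transition state carries an H9-O2 distance of 1.35 Å at the transition state. The forecast of 1.30 Å for H9-O2 proved 0.05 Å too short, which counts as a hit. The carbon-selenium bond goes from a C4-Se5 distance of 2.06 Å at the reactant end of the path to a C4-Se5 distance of 2.62 Å at the transition state. The same optimised structure shows an angle H9-C9-C4-Se5 of 7° at the transition state.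

Charges are IAO charges and bond orders are Wiberg bond orders in the IAO basis, at B3LYP-D3(BJ)/def2-SVP. The three bonds that form or break appear there as H9-C9 with a bond order of 0.54 at the transition state, H9-O2 with a bond order of 0.35 and C4-Se5 with a bond order of 0.36. The bond order of C4-Se5 at the transition state, 0.36, is smaller than that of H9-C9, 0.54. The ring bond that ends up double appears with C9-C4 with a bond order of 1.27 at the transition state. Around the breaking bond, the calculation has Se5 with a charge of 1.04 e at the reactant end of the path passing to Se5 with a charge of 0.64 e at the transition state. At the carbon end, the path goes from C4 with a charge of -0.08 e at the reactant end of the path to C4 with a charge of 0.06 e at the transition state.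

On the progress of each bond, H9-O2 has covered 40% of the way to its product bond order, H9-C9 has covered 42% of the way to its product bond order and C4-Se5 has covered 53% of the way to its product bond order. On average the three forming and breaking bonds stand at 45% of their change in bond order. The blind forecast that the transition state would be central holds: this is a central transition state. Along the path the bonds change in one stage, and along the path H9-C9 and H9-O2 change together. H9-C9 and H9-O2 are about equally far along at the transition state.

The energies remain. The setting, unless another is named: free energy (harmonic, 1 M), ωB97M-V/def2-TZVP//B3LYP-D3(BJ)/def2-SVP, the gas phase, with a barrier measured from the reactant at its lowest located minimum. For the whole step the calculation finds a reaction energy of -15.5 kcal/mol between the separate, relaxed molecules of the two sides, in free energy (harmonic, 1 M) at ωB97M-V/def2-TZVP//B3LYP-D3(BJ)/def2-SVP in the gas phase. Two continuum media bear on the climb. At B3LYP-D3(BJ)/def2-SVP, in electronic energy, the SMD (solvation model based on density) continuum model of acetonitrile in place of the gas phase raises the barrier, counted from the reactant at its lowest located minimum, by 1.4 kcal/mol. At B3LYP-D3(BJ)/def2-SVP, in electronic energy, the SMD (solvation model based on density) continuum model of toluene in place of the gas phase moves the barrier, counted from the reactant at its lowest located minimum, by 0.5 kcal/mol: the two values count as about the same. Across the methods, keeping the structures of the saddle point and of the minima on both sides as B3LYP-D3(BJ)/def2-SVP gave them, the barrier in free energy (harmonic, 1 M) above the reactant at its lowest located minimum in the gas phase is 14.9 kcal/mol at B3LYP-D3(BJ)/def2-SVP, 15.0 kcal/mol at B3LYP/6-31G(d), 16.7 kcal/mol at B3LYP-D3(BJ)/6-31G(d), 22.0 kcal/mol at ωB97X-D/def2-TZVP and 22.0 kcal/mol at ωB97M-V/def2-TZVP. The blind forecast of 19.0 kcal/mol for the barrier in free energy (harmonic, 1 M) above the reactant at its lowest located minimum at ωB97M-V/def2-TZVP//B3LYP-D3(BJ)/def2-SVP in the gas phase proved 3.0 kcal/mol too low.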